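In the reactant `[CH2:3]=[CH:2][CH2:1][O:8][c:12]1c[cH:6][cH:10][c:7](-c2cccnc2)[cH:5]1`, an allyl aryl ether, the ether oxygen O8 stands on the ring carbon C12 and is bonded to the methylene carbon C1 of the allyl chain. C2 is the middle carbon of that chain, and C3 is its terminal methylene end, joined to C2 by the double bond. The ring carbon C5 carries one hydrogen and sits between C12 and C7. C7 bears the pyridyl group, which therefore stands next to the carbon that receives the chain. In the product `[CH2:1]=[CH:2][CH2:3][C@H:5]1[C:12](=[O:8])C=[CH:6][CH:10]=[C:7]1c1cccnc1`, C5 is a saturated ring carbon that carries the hydrogen and the allyl chain, now attached through C3, while C12 is a ketone carbon.

Reading the two drawings against each other, C5-C3 forms and O8-C1 breaks. C12-O8 rises to a double bond, and so does C1-C2, while C2-C3 drops to a single bond. In the ring, C5-C12, C7-C5 and C6-C10 drop to single bonds and C10-C7 rises to a double bond. O8, C1, C2, C3, C5 and C12 make up the ring of six atoms at the transition state, which has the shape of a chair, and C6-C10 lies outside that ring.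

From these structures the forecaster judged that the step would be a sigmatropic shift passing through a single transition state in one stage. It reasoned that O8-C1 would stretch ahead of C5-C3 because oxygen lone-pair donation into the developing dienone would assist the cleavage. It argued that C5 should resist pyramidalization because this carbon would still belong to the ring sextet. The forecaster assumed that the step would be roughly thermoneutral to somewhat endothermic, so the transition state should be central. The forecaster reasoned that the pyridyl group would exert no strong polar effect and that the barrier should lie close to that of a simple allyl phenyl ether.

For the discussion of the path, barriers are counted from the minimum at the reactant end of the path; unless something else is named they are given in electronic energy, in the gas phase, at B3LYP-D3(BJ)/def2-SVP, and bond orders are Wiberg bond orders in the IAO basis and charges are IAO charges. The blind forecast that the path would run in one stage holds: the path runs in one stage. What there is to look at in the molecule is the distance at each end of the allyl chain: 50% into the stretch of the path in which the bonds change, the electronic energy at B3LYP-D3(BJ)/def2-SVP in the gas phase stands at 32.6 kcal/mol above the minimum at the reactant end of the path; C5-C3 is 2.24 Å long (bond order 0.32), O8-C1 is 2.07 Å long (0.35).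

Where does the transition state lie? The transition state lies at 54% of the stretch of the path in which the bonds change, and the calculation places there a barrier of 32.8 kcal/mol in electronic energy above the minimum at the reactant end of the path at B3LYP-D3(BJ)/def2-SVP in the gas phase. Beside it stands a barrier of 38.8 kcal/mol in electronic energy above the minimum at the reactant end of the path at ωB97M-V/def2-TZVP//B3LYP-D3(BJ)/def2-SVP in the gas phase. The blind forecast of 33.0 kcal/mol for the barrier in electronic energy above the minimum at the reactant end of the path at B3LYP-D3(BJ)/def2-SVP in the gas phase lies 0.2 kcal/mol over the calculated value and counts as a hit. As to the place of the saddle point along the path, the blind forecast that the transition state would be central holds: judged by how far the bond changes have come, the transition state is central.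

Do the two bonds change together or one after the other? O8-C1 is further along than C5-C3 at the transition state. Each bond also has its own mark on the path: O8-C1 is half changed at 40% of the stretch of the path in which the bonds change, and C5-C3 is half changed at 62% of that stretch. The blind forecast that O8-C1 would change before C5-C3 along the path holds: along the path C5-C3 lags behind O8-C1.

Beyond the saddle point the same two distances are the ones to check: 96% into the stretch of the path in which the bonds change, the electronic energy at B3LYP-D3(BJ)/def2-SVP in the gas phase stands at 18.7 kcal/mol above the minimum at the reactant end of the path; C5-C3 is 1.67 Å long (bond order 0.85), O8-C1 is 2.47 Å long (0.05).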